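`CC(=O)O[C:2]1=[CH:3][CH2:7]N(C)[CH2:8]1>>CC(=O)O[c:2]1[cH:3][cH:7]n(C)[cH:8]1.[H][H]`

`CN1[CH2:7][CH:3]=[CH:2][CH2:8]1>>Cn1[cH:7][cH:3][cH:2][cH:8]1.[H][H]`

As drawn, from left to right, either reaction is a loss of dihydrogen from a five-membered ring (a 1,4-elimination across the ring).

Both reactions share one ring skeleton. Each reactant is a five-membered ring of one nitrogen and four carbons, with a methyl group on the nitrogen and one carbon-carbon double bond in the ring. The ring atoms carry the same labels in the two members: the nitrogen is bonded to C7 and C8, C7 to C3, C8 to C2, and the double bond joins C2 and C3. In the acetoxy member and the hydrogen member alike, H7-C7 and C8-H8 break and H7-H8 forms. Within the ring, C3-C2 drops to a single bond, C7-C3 rises to a double bond, and C2-C8 rises to a double bond. The one change between the reactions sits on C2. The acetoxy member carries an acetoxy group there, bonded through its ester oxygen; the hydrogen member carries a hydrogen atom. C2 is next to C8, the carbon that parts with H8, and it is an end of the double bond drawn in the reactant. Each reaction gives dihydrogen and a pyrrole ring with the methyl group still on nitrogen and the group on C2 still in place.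

At 1.0 kcal/mol or less a gap counts as too close to call; the two barriers have the same kind of zero: the reactant at its lowest located minimum; every barrier below is an electronic energy at B3LYP-D3(BJ)/def2-SVP; each structure is the one optimised in the gas phase, with the solvent model added by a single-point calculation. In the gas phase one finds a barrier of 47.4 kcal/mol for the acetoxy member and of 45.2 kcal/mol for the hydrogen member, a gap of 2.2 kcal/mol with the hydrogen member as the lower. In a conductor-like polarizable continuum model of acetonitrile the barrier is 46.4 kcal/mol for the acetoxy member and 43.9 kcal/mol for the hydrogen member; between the two lies a gap of 2.5 kcal/mol, the hydrogen member being the lower. The acetoxy member's barrier moves by -1.0 kcal/mol from the gas phase to the conductor-like model of acetonitrile, the hydrogen member's by -1.3 kcal/mol; the gap, the hydrogen member's barrier less the acetoxy member's, goes from -2.2 kcal/mol to -2.5 kcal/mol: a move of 0.3 kcal/mol. For the 245 pairs counted in this class, which 213 reactions make up, the same change of medium moves a barrier by 0.5 kcal/mol in the median and a pair's gap by 0.1 kcal/mol, sizes without sign; eight of ten gaps move by 0.2 kcal/mol or less; where the gap is called in the gas phase, in 72 pairs, the order holds in the conductor-like model of acetonitrile in 64, turns in none and is too close to call in 8; this pair is among those counted. As for a further pair of this class, what the gap is in the gas phase serves as the estimate in the conductor-like model of acetonitrile, and eight of ten stay within 0.2 kcal/mol of that; against a gap's 0.1 kcal/mol, a barrier's own median move is 0.5 kcal/mol: twice as much or more; these numbers are on the change of medium alone, not on how true the continuum model is. With 0.3 kcal/mol, the move of this pair's gap lies beyond the allowance of 0.2 kcal/mol; the hydrogen member has the lower barrier in the gas phase and in the conductor-like model of acetonitrile alike: the order holds.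

How often such an estimate holds was counted on some computed cases of the class; for further cases it may hold less often.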